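`O=[C:8]1[CH:4]=[C:2](C(F)(F)F)[C@H:6]1c1ccco1`

A trifluoromethyl group sits on C2 and a furan ring on C6 in the reaction as drawn, `O=[C:8]1[CH:4]=[C:2](C(F)(F)F)[C@H:6]1c1ccco1>>O=[C:8]=[CH:4]/[C:2](C(F)(F)F)=[CH:6]/c1ccco1`. As drawn, from left to right, this step is an electrocyclic ring opening of a cyclobutenone to a vinylketene.

The four-membered ring of the reactant is made up of C8, C4, C2 and C6, and it holds one double bond, C4-C2. C8 is the carbonyl carbon: it bears the oxygen outside the ring and has single bonds to C4 and C6. C4 carries one hydrogen and stands between the carbonyl carbon and C2. C2 carries the trifluoromethyl group and no hydrogen, and its neighbours in the ring are C4 and C6. C6 is the one saturated carbon of the ring and the one stereocentre of the molecule: it bears a hydrogen and the furan ring, which is joined through the furan carbon next to the furan oxygen.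

Four bonds of the ring change, and all four lie between these labelled carbons. One of them breaks: C8-C6, the ring bond between the carbonyl carbon and the carbon that bears the furan ring. With that bond gone, the ring is open. The other three stay in place and change their order. C8-C4 rises to a double bond. C2-C6 rises to a double bond. C4-C2 drops to a single bond. The bonds within the furan ring and the trifluoromethyl group are untouched as drawn.

The stereocentre at C6 is gone from the open-chain product. What is new in it is a ketene unit, in which C8 bears double bonds to the oxygen and to C4, and an alkene at C2-C6, drawn with C4 and the furan ring trans across it.

In this class one molecule passes through the saddle point; level, geometries and harmonic frequencies: B3LYP-D3(BJ)/def2-SVP; an ideal gas, 298.15 K, 1 atm; barriers count from the minimum at the reactant end of the path. The Gibbs free energy of activation is the electronic barrier plus the changes in zero-point energy and thermal enthalpy, plus the entropy term, which is minus the temperature times the change in entropy. 18.9 kcal/mol in electronic energy, 17.5 kcal/mol in free energy: a correction of -1.4 kcal/mol. In the 96 reactions counted for this class the median correction is -1.4 kcal/mol, four in five from -2.0 kcal/mol to -1.0 kcal/mol; here it lies inside that range. What to try on a further reaction of the class: take off 1.4 kcal/mol, allow a margin of 0.6 kcal/mol; at least four cases in five stayed inside that. Here: 17.5 kcal/mol with the median correction, 17.5 kcal/mol by the calculation: 0.0 kcal/mol apart, inside the margin.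

How often such an estimate holds was counted on some computed cases of the class; for further cases it may hold less often.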